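I start with what is drawn. The reactant is `C=C/C=C\C(=O)C(OC)OC`. With labels it is `COC(OC)[C:8](/[CH:3]=[CH:6]\[CH:4]=[CH2:2])=[O:1]`. C8 is a carbonyl carbon, doubly bonded to O1. On its other side C8 carries a carbon with two methoxy groups. That carbon is saturated and takes no part in the bond changes. From C8 the chain runs through C3, C6 and C4 to C2. C2 is a terminal methylene carbon. C8 and C4 stand on the same side of the double bond between C3 and C6, as the drawing marks it.

Now the product, `COC(OC)[C:8]1=[CH:3][CH:6]=[CH:4][CH2:2][O:1]1`. It holds a ring of six atoms, one of them oxygen. I go through the bonds one by one. C2-O1 forms. C8-O1 drops to a single bond. C3-C8 rises to a double bond. C6-C3 drops to a single bond. C4-C6 rises to a double bond. C2-C4 drops to a single bond. One bond forms and none breaks.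

What would one expect from the structures alone? The forecaster reasoned that this should be a ring closure of a six-atom pi system with no possible intermediate, so the path should run in one stage. The forecaster thought that the arrangement about the double bond should let the two ends meet without a conformational hurdle. The forecaster argued that the saturated group on C8 would do only a small net thing to the barrier. It reasoned that the barrier should lie below that of the all-carbon closure, because the carbonyl and the new enol ether were thought to be polar. The forecaster pictured the new bond as still long at the top and the double bonds as about midway in their exchange, so it expected a central transition state.

Now I walk the path. Two conventions I fix at once. For the energies: unless something else is named, an energy here is an electronic energy at B3LYP-D3(BJ)/def2-SVP in the gas phase, and a barrier is counted from the minimum at the reactant end of the path. For the bonding: bond orders are Wiberg bond orders in the IAO basis and charges are IAO charges.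

I watch the gap between C2 and O1 on the way to the top. In the calculation, at 26% of the stretch of the path in which the bonds change the electronic energy at B3LYP-D3(BJ)/def2-SVP in the gas phase is 14.9 kcal/mol above the minimum at the reactant end of the path, with C2-O1 at 2.13 Å (bond order 0.21).

Where is the top? The transition state comes at 44% of the stretch of the path in which the bonds change. The climb comes out as a barrier of 16.4 kcal/mol in electronic energy above the minimum at the reactant end of the path at B3LYP-D3(BJ)/def2-SVP in the gas phase. Beside it stands the second level, with a barrier of 16.3 kcal/mol in electronic energy above the minimum at the reactant end of the path at ωB97M-V/def2-TZVP//B3LYP-D3(BJ)/def2-SVP in the gas phase. On the height, the blind forecast of 23.0 kcal/mol for the barrier in electronic energy above the minimum at the reactant end of the path at B3LYP-D3(BJ)/def2-SVP in the gas phase came out 6.6 kcal/mol too high.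

Now the position of the saddle point. The blind forecast that the transition state would be central does not hold: judged by how far the bond changes have come, the transition state is early.

I move past the top and look at the same contact again. On the product side, at 77% of the stretch of the path in which the bonds change the electronic energy at B3LYP-D3(BJ)/def2-SVP in the gas phase is 8.7 kcal/mol above the minimum at the reactant end of the path, with C2-O1 at 1.68 Å (bond order 0.76).

What remains is the shape of the path as a whole: the blind forecast that the path would run in one stage holds: along the path the bonds change in one stage.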